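How does a proton get from the nitrogen to the oxygen in this step, and how high is the climb?

Let us take it slowly and begin with the drawing: `Cl/C=[C:8](/[NH2+:4]c1ccc(Cl)cc1)[O-:1].[OH2:5]>>Cl/C=[C:8](/[NH:4]c1ccc(Cl)cc1)[OH:1].[OH2:5]`. As drawn, from left to right, this step is a proton transfer step of an addition of a nitrogen nucleophile to a heterocumulene (the proton moves in the zwitterion over one relay molecule).

On the left, N4 carries H4, another hydrogen and a chlorophenyl ring, and it is bonded to C8. N4 has a positive formal charge. C8 carries O1, which has a negative formal charge, and C8 is double-bonded to a carbon that bears a chlorine. The partner is a water molecule: O5 with H5 and another hydrogen. On the right, N4 and O1 have no formal charge, O1 carries the former H5, and the former H4 sits on O5.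

Four bonds are named in that drawing. H4-O5 forms and O1-H5 forms, and H4-N4 breaks and O5-H5 breaks. The water thus receives H4 from N4 and gives up H5 to O1.

Now follow the atoms along the path. Barriers are counted from the complex of the two partners; unless something else is named they are given in electronic energy, in a conductor-like polarizable continuum model of water, at B3LYP-D3(BJ)/ma-def2-SVP (with p functions on hydrogen); the geometries were optimised in that medium too. The bond orders are of Wiberg's kind, in the IAO basis.

Look at H4 and H5, the two hydrogens that move, and at what each is bonded to. In the calculation, 24% into the stretch of the path in which the bonds change, the electronic energy at B3LYP-D3(BJ)/ma-def2-SVP (with p functions on hydrogen) in a conductor-like polarizable continuum model of water stands at 2.9 kcal/mol above the complex of the two partners; H4-O5 is 1.54 Å long (bond order 0.18), O1-H5 is 1.56 Å long (0.18), H4-N4 is 1.07 Å long (0.69), O5-H5 is 1.01 Å long (0.69).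

Where does the transition state lie? The transition state comes at 45% of the stretch of the path in which the bonds change. The climb to that point comes out as an 8.1 kcal/mol barrier in electronic energy above the complex of the two partners at B3LYP-D3(BJ)/ma-def2-SVP (with p functions on hydrogen) in a conductor-like polarizable continuum model of water. Beside it, the calculation gives a 9.7 kcal/mol barrier in electronic energy above the complex of the two partners at ωB97M-V/def2-TZVP//B3LYP-D3(BJ)/ma-def2-SVP (with p functions on hydrogen) in a conductor-like polarizable continuum model of water.

How do H4-O5 and H4-N4, the two bonds at H4, compare at the transition state? At the transition state, H4-O5 and H4-N4 are about equally far along. And the two bonds at H5, O1-H5 and O5-H5? O1-H5 and O5-H5 are about equally far along at the transition state.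

Do the bonds change together or one after the other? Along the path O1-H5 and O5-H5 change together, and along the path H4-N4 and O5-H5 change together. Along the path the bonds change in one stage.

Now turn to O1 and H5, and to N4, the atom that holds H4 on the left of the drawing. On the computed path, 51% into the stretch of the path in which the bonds change, the electronic energy at B3LYP-D3(BJ)/ma-def2-SVP (with p functions on hydrogen) in a conductor-like polarizable continuum model of water stands at 6.5 kcal/mol above the complex of the two partners; H4-O5 is 1.08 Å long (bond order 0.58), O1-H5 is 1.25 Å long (0.42), H4-N4 is 1.46 Å long (0.29), O5-H5 is 1.19 Å long (0.45).

At 51% of that stretch the path is not yet at its end: the energy there lies 16.7 kcal/mol above the minimum at the product end of the path. The step as drawn has a -10.2 kcal/mol reaction energy in electronic energy between the minima at the two ends of the path at B3LYP-D3(BJ)/ma-def2-SVP (with p functions on hydrogen) in a conductor-like polarizable continuum model of water.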